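`CC(C)(C)[C:2](=[O:6])[SiH3:5]>>CC(C)(C)[C:2][O:6][SiH3:5]`

`N#Cc1ccc([C:2](=[O:6])[SiH3:5])cc1>>N#Cc1ccc([C:2][O:6][SiH3:5])cc1`

Read from left to right, both reactions drawn here are of one class: each is a 1,2-shift of silicon from carbon to oxygen in an acylsilane.

Both reactions start from the same acylsilane core: a carbonyl carbon C2, double-bonded to the oxygen O6 and singly bonded to the silicon Si5, which carries three hydrogens. The reacting atoms are the same in both members, and the bond changes can be told once. Si5-O6 forms and Si5-C2 breaks, so that silicon passes from carbon to oxygen in a single drawn step. C2-O6 drops to a single bond. One substituent on C2 separates the two molecules. In the tert-butyl member it is a tert-butyl group, joined to C2 through its quaternary carbon. In the 4-cyanophenyl member it is a benzene ring joined to C2 through one ring carbon, with a cyano group on the ring carbon para to that attachment. The varied group therefore stands directly on C2, the atom at which Si5-C2 breaks; neither O6 nor Si5 bears it. The products are siloxycarbenes: C2 ends with two bonds, one to the varied group and one to O6, and O6 links C2 to the silyl group.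

Both members' barriers are counted from the reactant at its lowest located minimum; the geometries come from B3LYP-D3(BJ)/def2-SVP for both levels; every barrier below is an electronic energy in the gas phase; two barriers that lie 1.0 kcal/mol or less apart count as too close to call.

The tert-butyl member comes to a barrier of 37.7 kcal/mol at B3LYP-D3(BJ)/def2-SVP, the 4-cyanophenyl member to one of 35.8 kcal/mol; the 4-cyanophenyl member's is the lower by 1.9 kcal/mol.

The barriers at B3LYP-D3(BJ)/def2-TZVP are 33.8 kcal/mol for the tert-butyl member and 32.3 kcal/mol for the 4-cyanophenyl member: the two lie 1.5 kcal/mol apart, and the 4-cyanophenyl member has the lower barrier.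

Going from B3LYP-D3(BJ)/def2-SVP to B3LYP-D3(BJ)/def2-TZVP, the barrier of the tert-butyl member moves by -3.9 kcal/mol, that of the 4-cyanophenyl member by -3.5 kcal/mol; the gap, the 4-cyanophenyl member's barrier less the tert-butyl member's, goes from -1.9 kcal/mol to -1.5 kcal/mol: a move of 0.4 kcal/mol.

Taking the counted pairs of the class together, 98 pairs of 80 reactions, a gap moves by 0.2 kcal/mol in the median where a barrier moves by 3.5 kcal/mol (sizes alone), and by 0.5 kcal/mol or less in eight pairs of ten; 60 of the pairs have a gap that is called at B3LYP-D3(BJ)/def2-SVP: at B3LYP-D3(BJ)/def2-TZVP the order is kept in 57 of these, turned round in none and too close to call in 3; this pair is among those counted.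

With a further pair of the class in view, the gap at B3LYP-D3(BJ)/def2-SVP carries over to B3LYP-D3(BJ)/def2-TZVP as it is, within 0.5 kcal/mol in eight cases of ten; against a gap's 0.2 kcal/mol, a barrier's own median move is 3.5 kcal/mol: twice as much or more; these numbers are on the change of level alone, not on how true either level is.

This pair's own move of the gap, 0.4 kcal/mol, lies within the 0.5 kcal/mol of eight in ten; the order of the two holds, with the 4-cyanophenyl member the lower at B3LYP-D3(BJ)/def2-SVP as at B3LYP-D3(BJ)/def2-TZVP.

How often such an estimate holds was counted on some computed cases of the class; for further cases it may hold less often.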